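What has to happen to the bonds? In `[H]/N=C(/[N:4]=[NH2+])[N:8]([CH:9]=C)[CH2-:3]` the vinyl carbon C9 sits on N8, the same nitrogen that carries the anionic methylene carbon C3. In `[H]/N=C(/[N:4](N)[CH:9]=C)[N:8]=[CH2:3]` that vinyl group stands on N4. So N4-C9 forms and C9-N8 breaks, and C3-N8, drawn single in the reactant, rises to a double bond, while the double bond between N4 and the terminal nitrogen drops to a single bond. The formal charges written on C3 and on the terminal nitrogen next to N4 are gone in the product as drawn. The whole change reads `[H]/N=C(/[N:4]=[NH2+])[N:8]([CH:9]=C)[CH2-:3]>>[H]/N=C(/[N:4](N)[CH:9]=C)[N:8]=[CH2:3]`.

What must be known before any barrier can be quoted? A barrier belongs to a level, and to a set of structures. Here the saddle point and the minima on both sides of it were optimised at B3LYP-D3(BJ)/def2-SVP in the gas phase; every other level was applied as a single point to those same structures. For the bookkeeping, what follows is electronic energy at B3LYP-D3(BJ)/def2-SVP in the gas phase wherever nothing else is named, with each barrier counted from the minimum at the reactant end of the path.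

How far does the number depend on the level chosen? Which way does each change of level go, and by how much? I take the levels by name, starting with the partner of the geometry's own level that keeps its basis set. For that one, going from B3LYP-D3(BJ)/def2-SVP to B3LYP/def2-SVP//B3LYP-D3(BJ)/def2-SVP, in electronic energy in the gas phase, moves the barrier, counted from the minimum at the reactant end of the path, by 0.0 kcal/mol, which counts as about the same.

The next level in the series also changes the basis set. On the same structures, going from B3LYP-D3(BJ)/def2-SVP to M06-2X/def2-TZVP//B3LYP-D3(BJ)/def2-SVP, in electronic energy in the gas phase, lowers the barrier, counted from the minimum at the reactant end of the path, by 2.4 kcal/mol.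

One level remains to be asked about. For it, going from B3LYP-D3(BJ)/def2-SVP to ωB97M-V/def2-TZVP//B3LYP-D3(BJ)/def2-SVP, in electronic energy in the gas phase, lowers the barrier, counted from the minimum at the reactant end of the path, by 5.6 kcal/mol.

Shifts alone leave the sceptic without the heights themselves. How high is the saddle point at each level? In the same order, keeping the structures of the saddle point and of the minima on both sides as B3LYP-D3(BJ)/def2-SVP gave them, the barrier in electronic energy above the minimum at the reactant end of the path in the gas phase is 33.1 kcal/mol at B3LYP-D3(BJ)/def2-SVP, 33.0 kcal/mol at B3LYP/def2-SVP, 30.7 kcal/mol at M06-2X/def2-TZVP and 27.5 kcal/mol at ωB97M-V/def2-TZVP.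

And where does the path end, counted between its two minima? The geometry's own level yields a reaction energy of -22.4 kcal/mol in electronic energy between the minima at the two ends of the path at B3LYP-D3(BJ)/def2-SVP in the gas phase. Its partner level has a reaction energy of -22.3 kcal/mol in electronic energy between the minima at the two ends of the path at B3LYP/def2-SVP//B3LYP-D3(BJ)/def2-SVP in the gas phase. Next in the series comes a reaction energy of -29.0 kcal/mol in electronic energy between the minima at the two ends of the path at M06-2X/def2-TZVP//B3LYP-D3(BJ)/def2-SVP in the gas phase. The remaining single points return a reaction energy of -33.0 kcal/mol in electronic energy between the minima at the two ends of the path at ωB97M-V/def2-TZVP//B3LYP-D3(BJ)/def2-SVP in the gas phase.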